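In the reaction `FC(F)(F)[C:5]([CH:7]=[CH2:2])=[CH2:9].COC(=O)[C:6](Cl)=[CH2:4]>>COC(=O)[C@@:6]1(Cl)[CH2:2][CH:7]=[C:5](C(F)(F)F)[CH2:9][CH2:4]1`, the trifluoromethyl group sits on C5, an inner carbon of the diene unit. C5 is joined to C9 by a double bond and to C7 by a single bond, and C7 is joined to C2 by a double bond. C2 and C9 are the two methylene ends of that unit. In the other partner, C6 bears both a chlorine and the methoxycarbonyl group, and C4 is a methylene end.

As drawn, from left to right, this step is a Diels-Alder reaction.

Two bonds form, C2-C6 and C9-C4, and they close a six-membered ring. C7-C5 rises to a double bond, while C2-C7, C5-C9 and C6-C4 each drop to a single bond. The saddle point discussed here is the exo one, with the ester carbonyl group s-cis to the C6-C4 double bond and the reacting atoms in a ring of six.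

From these structures the forecaster reasoned that the trifluoromethyl group made the diene electron-poor. It reasoned that the ester and the chlorine on C6 made the dienophile electron-poor as well. The frontier-orbital match should then be poor. The barrier should stand above that of a diene meeting a strongly activated dienophile. The forecaster assumed an added cost for building the quaternary centre at C6. The forecaster expected a strongly exothermic reaction because two pi bonds would become two sigma bonds. The trifluoromethyl and chloro substituents should do little to change that.

The height of the barrier is the first question that calls for an energy. Energies are given in electronic energy at ωB97M-V/def2-TZVP//B3LYP-D3(BJ)/def2-SVP in the gas phase, unless something else is named, and a barrier is counted from the separated molecules. For this saddle point, the calculation finds a barrier of 16.6 kcal/mol in electronic energy above the separated molecules at ωB97M-V/def2-TZVP//B3LYP-D3(BJ)/def2-SVP in the gas phase. The blind forecast of 21.0 kcal/mol for the barrier in electronic energy above the separated molecules at ωB97M-V/def2-TZVP//B3LYP-D3(BJ)/def2-SVP in the gas phase lies 4.4 kcal/mol over the calculated value.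

That figure belongs to one level of theory, and the same structures can be taken through others. On the geometries optimised at B3LYP-D3(BJ)/def2-SVP, the saddle point's and those of the minima on both sides, the barrier in electronic energy above the separated molecules in the gas phase comes to 8.9 kcal/mol at B3LYP-D3(BJ)/def2-SVP, 19.2 kcal/mol at B3LYP/6-31G(d), 13.1 kcal/mol at B3LYP-D3(BJ)/def2-TZVP, 7.2 kcal/mol at PBE0-D3(BJ)/def2-SVP and 16.6 kcal/mol at ωB97M-V/def2-TZVP. Taken against the geometry's own level, going from B3LYP-D3(BJ)/def2-SVP to B3LYP/6-31G(d)//B3LYP-D3(BJ)/def2-SVP, in electronic energy in the gas phase, raises the barrier, counted from the separated molecules, by 10.3 kcal/mol. With the same reference, going from B3LYP-D3(BJ)/def2-SVP to B3LYP-D3(BJ)/def2-TZVP//B3LYP-D3(BJ)/def2-SVP, in electronic energy in the gas phase, raises the barrier, counted from the separated molecules, by 4.2 kcal/mol. The third comparison concerns a change of functional: going from B3LYP-D3(BJ)/def2-SVP to PBE0-D3(BJ)/def2-SVP//B3LYP-D3(BJ)/def2-SVP, in electronic energy in the gas phase, lowers the barrier, counted from the separated molecules, by 1.7 kcal/mol.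

What remains is where the step leads. The step has a -52.5 kcal/mol reaction energy in electronic energy between the separate, relaxed molecules of the two sides at ωB97M-V/def2-TZVP//B3LYP-D3(BJ)/def2-SVP in the gas phase. The blind forecast of -36.0 kcal/mol for the reaction energy in electronic energy between the separate, relaxed molecules of the two sides at ωB97M-V/def2-TZVP//B3LYP-D3(BJ)/def2-SVP in the gas phase lies 16.5 kcal/mol over the calculated value. The path has a -47.2 kcal/mol reaction energy in electronic energy between the minima at the two ends of the path at ωB97M-V/def2-TZVP//B3LYP-D3(BJ)/def2-SVP in the gas phase. The same path also carries a -45.4 kcal/mol reaction energy in electronic energy between the minima at the two ends of the path at B3LYP-D3(BJ)/def2-SVP in the gas phase.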